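Start with the drawing: `COc1ccccc1[C:2]1=[CH:7][CH2:5][C:4](=[O:8])[CH2:1]1>>COc1ccccc1[C:2]([CH:7]=[CH2:5])=[CH2:1].[C-:4]#[O+:8]`. On the left stands one five-membered ring, and every atom of it is labelled. C4 is a ketone carbon, double-bonded to O8. Its two ring neighbours, C1 and C5, are methylene carbons. C1 links C4 to C2, C5 links C4 to C7, and C7-C2 is the ring double bond. C7 has one hydrogen. C2 has none and bears the aryl group instead, a benzene ring with a methoxy group on the carbon next to the point of attachment. That benzene ring has no labels, and it is drawn the same on both sides.

What has to happen to get to the right-hand side? The right side shows two molecules, so something leaves the ring. The piece that leaves is C4 with O8, drawn as carbon monoxide. Two bonds break for that: C5-C4 and C1-C4. Now the bookkeeping on what stays behind. Take C4 away and C1 and C5 are each one bond short, at the two ends of an open chain running C1, C2, C7, C5. C2-C1 rises to a double bond. C5-C7 rises to a double bond. C7-C2 drops to a single bond. So the one double bond in the middle of the chain becomes two at its ends, and the product is a diene with a methylene group at each end and the aryl group on the inner carbon C2. On the departing piece, C4-O8 rises to a triple bond. All of this is one step, with one saddle point between the ring ketone and the two products. How high is that saddle point?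

No structure was relaxed in a solvent: each number there rests on single points at the gas-phase geometries and is set against the gas phase; energies are electronic, at B3LYP-D3(BJ)/def2-SVP, the barrier counted from the minimum at the reactant end of the path; 0.5 kcal/mol or less counts as about the same. The calculation gives the step a barrier of 54.1 kcal/mol in the gas phase. In the conductor-like model acetonitrile raises the barrier by 2.3 kcal/mol and toluene raises it by 1.3 kcal/mol. In SMD acetonitrile raises the barrier by 4.2 kcal/mol and toluene raises it by 3.3 kcal/mol. For toluene SMD leaves the barrier 2.0 kcal/mol above the conductor-like model's, the larger of the two gaps between the models. The charges are IAO charges. The labelled atoms are the ketone carbon C4, its oxygen O8, the ring methylene carbons C1 and C5, the aryl-bearing carbon C2 and its ring neighbour C7; at them C5-C4 and C1-C4 break, C5-C7 and C2-C1 rise to double bonds, C4-O8 rises to a triple bond and C7-C2 drops to a single bond. The labelled atoms bear 0.42 e less charge, whatever its sign, at the transition state than at the reactant end of the path. Of every 100 steps computed alike whose labelled atoms bear over 0.10 e less charge, signs aside, at the transition state, acetonitrile in the conductor-like model lowers the barrier in 31, leaves it about the same in 36 and raises it in 33: this step is one of the 33 with the higher barrier; in SMD acetonitrile raises this step's barrier.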